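`O=[N+]([O-])[C:2](/[CH:3]=[CH:6]/CCC[CH:5]=[CH2:7])=[CH2:4]`

What has to be known before anyone quotes a barrier? To begin with, what the molecule is. A nitro group sits on C2, the carbon that carries the methylene end C4 and is bonded to C3. Three methylene groups link C6 to C5, and C5 bears the terminal carbon C7. The step as drawn is `O=[N+]([O-])[C:2](/[CH:3]=[CH:6]/CCC[CH:5]=[CH2:7])=[CH2:4]>>O=[N+]([O-])[C:2]1=[CH:3][C@H:6]2CCC[C@H:5]2[CH2:7][CH2:4]1`.

Reading both sides, two bonds form: C6-C5 forms and C4-C7 forms. C3-C2 rises to a double bond. C6-C3 drops to a single bond, C2-C4 drops to a single bond and C5-C7 drops to a single bond. The product holds a six-membered ring fused to a five-membered ring, with the nitro group on a ring double bond. The step drawn here, read from left to right, is an intramolecular Diels-Alder reaction.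

How high is the pass between the two ends, and which number deserves the name of barrier? How much of the answer hangs on the kind of energy, and how much on the level?

Terms come before values: energies are given in electronic energy at ωB97M-V/def2-TZVP//B3LYP-D3(BJ)/def2-SVP in the gas phase and a barrier is counted from the reactant at its lowest located minimum, unless something else is named. The calculation gives the step a 20.8 kcal/mol barrier in electronic energy above the reactant at its lowest located minimum at ωB97M-V/def2-TZVP//B3LYP-D3(BJ)/def2-SVP in the gas phase.

A bare electronic energy leaves the vibrations out. What becomes of the number once they are counted? Zero-point energy is the vibrational energy that a molecule holds even in its lowest vibrational state. With that term included, the step shows a 21.6 kcal/mol barrier in electronic energy with zero-point energy above the reactant at its lowest located minimum at ωB97M-V/def2-TZVP//B3LYP-D3(BJ)/def2-SVP in the gas phase. What does the next kind of energy say? Enthalpy brings a 20.3 kcal/mol barrier in enthalpy above the reactant at its lowest located minimum at ωB97M-V/def2-TZVP//B3LYP-D3(BJ)/def2-SVP in the gas phase.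

Free energy comes in several forms, and each needs its own name. The harmonic form yields a 24.6 kcal/mol barrier in free energy (harmonic, 1 atm) above the reactant at its lowest located minimum at ωB97M-V/def2-TZVP//B3LYP-D3(BJ)/def2-SVP in the gas phase. With the low modes treated after Grimme, the step carries a 23.5 kcal/mol barrier in free energy (low modes after Grimme, 1 atm) above the reactant at its lowest located minimum at ωB97M-V/def2-TZVP//B3LYP-D3(BJ)/def2-SVP in the gas phase. And the standard state? The harmonic form then stands at a 24.6 kcal/mol barrier in free energy (harmonic, 1 M) above the reactant at its lowest located minimum at ωB97M-V/def2-TZVP//B3LYP-D3(BJ)/def2-SVP in the gas phase. The treatment of low modes, on that same standard state, gives a 23.5 kcal/mol barrier in free energy (low modes after Grimme, 1 M) above the reactant at its lowest located minimum at ωB97M-V/def2-TZVP//B3LYP-D3(BJ)/def2-SVP in the gas phase.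

All of that rests on one level. What do others give on identical structures? Keeping the structures of the saddle point and of the minima on both sides as B3LYP-D3(BJ)/def2-SVP gave them, the barrier in electronic energy above the reactant at its lowest located minimum in the gas phase is 15.3 kcal/mol at B3LYP-D3(BJ)/def2-SVP, 14.2 kcal/mol at PBE0-D3(BJ)/def2-TZVP, 20.6 kcal/mol at ωB97X-D/6-311+G(d,p), 19.3 kcal/mol at ωB97X-D/def2-SVP and 20.8 kcal/mol at ωB97M-V/def2-TZVP.

How far does each stand from the level that made the geometries? Taking them in turn, from B3LYP-D3(BJ)/def2-SVP to PBE0-D3(BJ)/def2-TZVP//B3LYP-D3(BJ)/def2-SVP the barrier, counted from the reactant at its lowest located minimum, falls by 1.1 kcal/mol; both barriers are in electronic energy in the gas phase. Next, from B3LYP-D3(BJ)/def2-SVP to ωB97X-D/def2-SVP//B3LYP-D3(BJ)/def2-SVP the barrier, counted from the reactant at its lowest located minimum, rises by 4.0 kcal/mol; both barriers are in electronic energy in the gas phase. Then, from B3LYP-D3(BJ)/def2-SVP to ωB97X-D/6-311+G(d,p)//B3LYP-D3(BJ)/def2-SVP the barrier, counted from the reactant at its lowest located minimum, rises by 5.3 kcal/mol; both barriers are in electronic energy in the gas phase.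

Where does the step lead? The step has a reaction energy that comes to -40.9 kcal/mol in electronic energy between the minima at the two ends of the path at B3LYP-D3(BJ)/def2-SVP in the gas phase. The path shows a reaction energy that comes to -43.5 kcal/mol in electronic energy between the minima at the two ends of the path at ωB97M-V/def2-TZVP//B3LYP-D3(BJ)/def2-SVP in the gas phase.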